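`C1CC1[N+:7](=[CH2:8])[O-:4].c1coc([C:5]#[N:2])n1`

How do I follow this reaction from the two structures through to its barrier, when all I have is the drawing?

Begin with the bonds: C8-N2 and O4-C5 have to be made, and the drawing shows no bond that has to be broken outright. Here they are in the labelled reaction: `C1CC1[N+:7](=[CH2:8])[O-:4].c1coc([C:5]#[N:2])n1>>c1coc([C:5]2=[N:2][CH2:8][N:7](C3CC3)[O:4]2)n1`. The step drawn here, read from left to right, is a 1,3-dipolar cycloaddition of a nitrone to a nitrile.

Now take the partners one at a time. In `[CH2:8]=[N+:7]([O-:4])C1CC1` the nitrogen N7 carries a formal positive charge and has three neighbours: the methylene carbon C8, joined by a double bond; the oxygen O4, which carries the formal negative charge; and a three-membered carbon ring. In `[N:2]#[C:5]c1ncco1` the cyano group, C5 triple-bonded to N2, stands on a ring of five atoms that holds one oxygen and one nitrogen.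

Read the chain C8, N7, O4 against the cyano group. Joining C8 to N2 and O4 to C5 closes a ring of five atoms, as `c1coc([C:5]2=[N:2][CH2:8][N:7](C3CC3)[O:4]2)n1` shows: C5, N2, C8, N7 and O4. In that drawing C8-N7 drops to a single bond. N2-C5, triple in the cyano group, stands as a double bond in the new ring, and C5 keeps its link to the ring of the second partner.

That is what the structures give us. For the rest we walk along the path, from the reactant end to the product end. Two conventions come in here: barriers are counted from the complex of the two partners; unless something else is named they are given in electronic energy, in the gas phase, at B3LYP-D3(BJ)/def2-SVP, and the bond orders are of Wiberg's kind, in the IAO basis.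

Take C8-N2 and O4-C5 as the bonds to watch; in the calculation, at 2% of the stretch of the path in which the bonds change the electronic energy at B3LYP-D3(BJ)/def2-SVP in the gas phase is 5.9 kcal/mol above the complex of the two partners, with C8-N2 at 2.56 Å (bond order 0.06), O4-C5 at 2.42 Å (0.07).

Where does the transition state lie? The transition state lies at 54% of the stretch of the path in which the bonds change.

How high does it stand? The calculation gives an 18.9 kcal/mol barrier in electronic energy above the complex of the two partners at B3LYP-D3(BJ)/def2-SVP in the gas phase. Beside that stands a 19.4 kcal/mol barrier in electronic energy above the complex of the two partners at ωB97M-V/def2-TZVP//B3LYP-D3(BJ)/def2-SVP in the gas phase.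

How far have the two new bonds come at the transition state? The two forming bonds have made 41% of their change in bond order at the transition state, on average: by that measure (under 40% early, over 60% late) it is central; where it lies on the way, in per cent of the stretch, is another measure. The path has a single stage.

Look once more at C8-N2 and O4-C5 in the calculation: at 98% of the stretch of the path in which the bonds change the electronic energy at B3LYP-D3(BJ)/def2-SVP in the gas phase is 7.6 kcal/mol below the complex of the two partners, with C8-N2 at 1.51 Å (bond order 0.95), O4-C5 at 1.42 Å (0.97). At 98% of that stretch the path is not yet at its end: the energy there lies 8.1 kcal/mol above the minimum at the product end of the path. For the step as drawn, the calculation arrives at a -15.7 kcal/mol reaction energy in electronic energy between the minima at the two ends of the path at B3LYP-D3(BJ)/def2-SVP in the gas phase.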